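Let us put the step on the board: `C/[CH:8]=[CH:2]/[CH:3]=[CH:4]\[C:9](C=O)=[C:7]=O>>C[C@@H:8]1[CH:2]=[CH:3][CH:4]=[C:9](C=O)[C:7]1=O`.

We start at the reacting atoms. C7 is the carbonyl carbon of the ketene: it carries the ketene oxygen and is double-bonded to C9. C9 carries a formyl group and is joined to C4 by a single bond. At the far end of the chain sits C8, which bears a methyl group and one hydrogen and is double-bonded to C2. Reading across to the right-hand side, C7-C8 forms, and a six-membered ring closes. C7-C9 drops to a single bond, C4-C3 drops to a single bond, and C2-C8 drops to a single bond. C9-C4 rises to a double bond, and C3-C2 rises to a double bond. The formyl group stays on C9, and the methyl group stays on C8.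

The step drawn here, read from left to right, is a six-electron ring closure of a dienylketene to a cyclohexa-2,4-dienone.

How high is the saddle point between these two structures? When we say "the barrier", which kind of energy do we mean, and counted from where? Does the number move when we pass from one kind of energy to the next?

We fix our convention now: what follows is electronic energy at ωB97M-V/def2-TZVP on geometries from B3LYP-D3(BJ)/def2-SVP in the gas phase wherever nothing else is named, with each barrier counted from the reactant at its lowest located minimum.

We begin with the bare electronic energy, and the calculation gives a 12.4 kcal/mol barrier in electronic energy above the reactant at its lowest located minimum at ωB97M-V/def2-TZVP//B3LYP-D3(BJ)/def2-SVP in the gas phase.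

Now we walk through the kinds of energy one at a time, keeping the same saddle point and the same reactant. Zero-point energy is the next term on the board, and with it the step carries a 12.1 kcal/mol barrier in electronic energy with zero-point energy above the reactant at its lowest located minimum at ωB97M-V/def2-TZVP//B3LYP-D3(BJ)/def2-SVP in the gas phase. Enthalpy comes next, and there we write down an 11.3 kcal/mol barrier in enthalpy above the reactant at its lowest located minimum at ωB97M-V/def2-TZVP//B3LYP-D3(BJ)/def2-SVP in the gas phase. Free energy follows, and the step shows a 14.2 kcal/mol barrier in free energy (harmonic, 1 atm) above the reactant at its lowest located minimum at ωB97M-V/def2-TZVP//B3LYP-D3(BJ)/def2-SVP in the gas phase. The low modes can be treated another way, and the computed value is then a 13.5 kcal/mol barrier in free energy (low modes after Grimme, 1 atm) above the reactant at its lowest located minimum at ωB97M-V/def2-TZVP//B3LYP-D3(BJ)/def2-SVP in the gas phase.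

One more choice remains. For a dissolved species, the standard state of a free energy is the agreed reference concentration, counted per litre, to which that species is referred, in place of a reference pressure.

On that footing the step shows a 14.2 kcal/mol barrier in free energy (harmonic, 1 M) above the reactant at its lowest located minimum at ωB97M-V/def2-TZVP//B3LYP-D3(BJ)/def2-SVP in the gas phase. With the low modes treated the other way, we write a 13.5 kcal/mol barrier in free energy (low modes after Grimme, 1 M) above the reactant at its lowest located minimum at ωB97M-V/def2-TZVP//B3LYP-D3(BJ)/def2-SVP in the gas phase.

Where does the step lead?

The step has a -20.3 kcal/mol reaction energy in electronic energy between the minima at the two ends of the path at ωB97M-V/def2-TZVP//B3LYP-D3(BJ)/def2-SVP in the gas phase. It also has a -20.5 kcal/mol reaction energy in electronic energy between the minima at the two ends of the path at B3LYP-D3(BJ)/def2-SVP in the gas phase.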